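Let us start with what the forecaster has in front of it, and what it lacks. It has the two drawn structures, the list of bonds that change, and the method; it has no energy, no length, no bond order. We put the same thing on the board: `C=[C:5]1[C:4](=O)C[C:7](O)=[C:9]1N>>C=[C:5]=[C:9](N)[C:7]1(O)C[C:4]1=O`.

We read the drawing together. The reactant `C=[C:5]1[C:4](=O)C[C:7](O)=[C:9]1N` is a five-membered carbon ring. C4 is the ketone carbon, C5 carries the methylene group outside the ring, C9 carries the amino group, C7 carries the hydroxy group, and a ring methylene joins C7 back to C4. In the product `C=[C:5]=[C:9](N)[C:7]1(O)C[C:4]1=O` the bond C4-C5 breaks and a new bond C7-C4 forms. That leaves a three-membered ring made of C4, the ring methylene and C7, still with its ketone. C5 is now the middle carbon of a cumulated pair of double bonds that runs from the outer methylene to C9. In the drawing C9-C5 rises to a double bond and C7-C9 drops to a single bond. The reacting atoms C4, C5, C9 and C7 form a ring of four atoms at the transition state.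

Now the reasoning from the structures alone. The forecaster reasoned that the reactant profits from a conjugated framework into which both the amino and the hydroxy group feed. It thought that the product would pay for a small ketone ring and for a cumulated diene without conjugation, so that the step should run steeply upward in energy. The forecaster judged that a shift of a carbon across three atoms in one go would have a poor orbital match, so the barrier should be very high. The forecaster inferred that, with the product so high above the reactant, the saddle point should lie toward the product side. It therefore expected the bond being given up to be stretched already, and expected the new bond to be on its way to closing.

We turn to the calculation, geometry before anything else. The optimised saddle point has a single imaginary frequency of 504i cm-1, and the path has a single stage. We look at the new bond. The saddle point shows C7-C4 measuring 1.64 Å at the transition state, and the same bond ends as C7-C4 measuring 1.50 Å at the product end of the path. The blind forecast of 1.95 Å for C7-C4 at the transition state was 0.31 Å too long.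

The bond that is given up starts as C4-C5 measuring 1.51 Å at the reactant end of the path, and the saddle point has C4-C5 measuring 2.09 Å at the transition state. For this distance, the forecast of 2.25 Å for C4-C5 was 0.16 Å too long. As for the motion along the imaginary mode, of the stretching of the two forming and breaking bonds in the imaginary mode, C4-C5 makes up 79%.

How high is the climb? A word on conventions comes here: energies are given in electronic energy at B3LYP-D3(BJ)/def2-SVP in the gas phase, unless something else is named, and a barrier is counted from the minimum at the reactant end of the path. Between the two ends the calculation finds a reaction energy of 69.4 kcal/mol in electronic energy between the minima at the two ends of the path at B3LYP-D3(BJ)/def2-SVP in the gas phase. Single points with two other functionals on the same geometries yield an 89.6 kcal/mol barrier in electronic energy above the minimum at the reactant end of the path at M06-2X/def2-TZVP//B3LYP-D3(BJ)/def2-SVP in the gas phase and a 90.4 kcal/mol barrier in electronic energy above the minimum at the reactant end of the path at ωB97M-V/def2-TZVP//B3LYP-D3(BJ)/def2-SVP in the gas phase. On the optimisation's own surface we have an 89.5 kcal/mol barrier in electronic energy above the minimum at the reactant end of the path at B3LYP-D3(BJ)/def2-SVP in the gas phase. The blind forecast of 52.0 kcal/mol for the barrier in electronic energy above the minimum at the reactant end of the path at B3LYP-D3(BJ)/def2-SVP in the gas phase was 37.5 kcal/mol too low.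

What remains is where the saddle point lies between the two ends. For that we need bond orders, and the bond orders are of Wiberg's kind, in the IAO basis and the charges are IAO charges. The two bonds that only change their order show a bond order of 1.41 for C9-C5 at the transition state and a bond order of 1.10 for C7-C9. For the other two, on average the two forming and breaking bonds stand at 71% of their change in bond order. On the position itself, the blind forecast that the transition state would be late holds: the saddle point is late.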